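`C[C@@H:8]1[CH2:1][C:7](CC#N)=[N:3]1`

C1-C8 breaks. C1-C7 rises to a double bond. N3-C8 rises to a double bond. C7-N3 drops to a single bond. That is my whole list: one bond breaks, none forms, three change order.

I check it against the drawing. The starting molecule `C[C@@H:8]1[CH2:1][C:7](CC#N)=[N:3]1` has a four-membered ring. The ring holds C1, C7, N3 and C8. C8 carries the methyl group and one hydrogen. C7 carries the cyanomethyl group. C1 is the ring methylene. Once C1-C8 breaks, the ring is gone and an open chain remains: C1, then C7, then N3, then C8. The cyano group stays off my list.

Now the fork. Both paths start from this one molecule and change the same four bonds. They go by different names, taken from the product: the Z-imine path and the E-imine path. The Z-imine path is `C[C@@H:8]1[CH2:1][C:7](CC#N)=[N:3]1>>C/[CH:8]=[N:3]\[C:7](CC#N)=[CH2:1]`. The E-imine path is `C[C@@H:8]1[CH2:1][C:7](CC#N)=[N:3]1>>C/[CH:8]=[N:3]/[C:7](CC#N)=[CH2:1]`. The two products differ at N3-C8 alone.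

I have three questions. How long is C1-C8 at each transition state? How high is each barrier? Which path does the calculation favour?

I take the Z-imine path. I go to its transition state and look at the one bond that breaks. The optimised structure has C1-C8 measuring 2.16 Å at the Z-imine transition state. Now the E-imine path, and the same bond at its own transition state. Here the calculation has C1-C8 measuring 2.11 Å at the E-imine transition state.

I have my two geometries. Now I need heights. What follows is electronic energy at ωB97M-V/def2-TZVP on geometries from B3LYP-D3(BJ)/def2-SVP in the gas phase wherever nothing else is named, with each barrier counted from the reactant at its lowest located minimum. I set the two barriers side by side. In the calculation, from the E-imine path to the Z-imine path the barrier in electronic energy above the reactant at its lowest located minimum at ωB97M-V/def2-TZVP//B3LYP-D3(BJ)/def2-SVP in the gas phase goes up by 7.1 kcal/mol, from 34.9 kcal/mol to 42.0 kcal/mol. With both barriers in hand, the E-imine path is favoured over the Z-imine path, of the paths computed.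

Next I look past the transition states to the products. The reaction energy in electronic energy between the separate, relaxed molecules of the two sides at ωB97M-V/def2-TZVP//B3LYP-D3(BJ)/def2-SVP in the gas phase on the Z-imine path, -1.9 kcal/mol, is higher than that on the E-imine path, -3.7 kcal/mol.

Now I turn to what sets the two transition states apart, one question at a time. I begin with the bond that breaks. C1-C8 at the E-imine transition state, 2.11 Å, is shorter than that bond at the Z-imine transition state, 2.16 Å.

Before I go on to progress and charges, I fix my terms. The bond orders are of Wiberg's kind, in the IAO basis and the charges are IAO charges, at B3LYP-D3(BJ)/def2-SVP. Where does each transition state stand between reactant and product? The transition state is central in both paths. And the two carbons of the breaking bond, C1 and C8? The two paths are about the same in the charge on C1 and the charge on C8, all at the transition state.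

Beside the gap I wrote down, I place one last comparison, taken from the geometry optimisation itself: the barrier in electronic energy above the reactant at its lowest located minimum at B3LYP-D3(BJ)/def2-SVP in the gas phase on the Z-imine path, 38.5 kcal/mol, is higher than that on the E-imine path, 32.1 kcal/mol.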